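The forecaster judged the alkyne in `C1C[N+:1]([O-:7])=[CH:9]C1.C1COC(C[C:8]#[CH:6])O1>>C1C[N:1]2[O:7][CH:6]=[C:8](CC3OCCO3)[C@@H:9]2C1` to be a plain one.

As drawn, from left to right, this step is a 1,3-dipolar cycloaddition of a nitrone to an alkyne.

Partner A is `[O-:7][N+:1]1=[CH:9]CCC1`, which bears N1, O7 and C9, and partner B is `[CH:6]#[C:8]CC1OCCO1`, which bears C6 and C8. In partner A, C9 is double-bonded to N1, and N1 carries O7. In partner B, C6 is the terminal carbon of the triple bond, while C8 carries a methylene group leading on to a ring with two oxygen atoms. Two bonds form, C9-C8 and O7-C6. C9-N1 drops to a single bond and C8-C6 drops to a double bond.

How high should the barrier be? The forecaster reasoned that the methylene on C8 and the ring beyond it neither conjugated with the triple bond nor polarised it strongly. It thought of the nitrone as a simple one with nothing to tune it. Without an electron-poor partner, the frontier-orbital gap should stay moderate. The forecaster expected the barrier to sit in the usual range for nitrone additions to plain alkynes. It argued that an alkyne would also pay for distorting its linear shape.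

What should the saddle point look like? The forecaster reasoned that C9-C8 would be the more developed of the two new bonds, because it joined the more polarisable nitrone carbon to the substituted alkyne carbon. O7-C6 should trail it somewhat. Both distances should remain well beyond final bond lengths. The forecaster concluded that a strongly exothermic reaction would have an early transition state.

Now to the calculation. From here on, energies are given in enthalpy at ωB97M-V/def2-TZVP//B3LYP-D3(BJ)/def2-SVP in the gas phase and a barrier is counted from the separated molecules, unless something else is named.

How do the frontier orbitals of the two molecules stand? Partner A has the HOMO of partner A at -5.8 eV at B3LYP-D3(BJ)/def2-SVP and the LUMO of partner A at -0.4 eV at B3LYP-D3(BJ)/def2-SVP. Partner B has the HOMO of partner B at -7.1 eV at B3LYP-D3(BJ)/def2-SVP and the LUMO of partner B at 1.0 eV at B3LYP-D3(BJ)/def2-SVP. Across the two possible pairings, the gap from the HOMO of partner A to the LUMO of partner B at B3LYP-D3(BJ)/def2-SVP, 6.8 eV, and the gap from the HOMO of partner B to the LUMO of partner A at B3LYP-D3(BJ)/def2-SVP, 6.6 eV, are about the same.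

What price do the two molecules pay for reaching their saddle-point shapes? The electronic distortion energy of partner A at B3LYP-D3(BJ)/def2-SVP in the gas phase, 13.3 kcal/mol, and that of partner B, 12.9 kcal/mol, are about the same. Brought into contact in those shapes, the partners show an electronic interaction energy of -19.3 kcal/mol between the two distorted partners at the transition state at B3LYP-D3(BJ)/def2-SVP in the gas phase. The 13.3 kcal/mol of electronic energy to distort partner A, the 12.9 kcal/mol of electronic energy to distort partner B and the electronic interaction energy of -19.3 kcal/mol between them add up to the barrier of 6.9 kcal/mol in electronic energy above the separated molecules at B3LYP-D3(BJ)/def2-SVP in the gas phase.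

How high, then, is the climb in enthalpy? The step has a barrier of 13.3 kcal/mol at ωB97M-V/def2-TZVP//B3LYP-D3(BJ)/def2-SVP in the gas phase, in enthalpy, above the separated molecules. The blind forecast of 16.0 kcal/mol for the barrier in enthalpy above the separated molecules at ωB97M-V/def2-TZVP//B3LYP-D3(BJ)/def2-SVP in the gas phase lies 2.7 kcal/mol over the calculated value.

And the step as a whole? Its two sides are separated by a -47.4 kcal/mol reaction energy at ωB97M-V/def2-TZVP//B3LYP-D3(BJ)/def2-SVP in the gas phase, in enthalpy, between the separate, relaxed molecules of the two sides.

Next comes the geometry of the saddle point, a structure with a single imaginary frequency of 428i cm-1. The carbon-carbon contact shows C9-C8 at 2.24 Å at the transition state. The forecast of 2.20 Å for C9-C8 is 0.04 Å shorter than the calculated value and counts as a hit. The path finishes for this bond with C9-C8 at 1.52 Å at the product end of the path.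

The carbon-oxygen contact shows O7-C6 at 2.03 Å at the transition state. The forecast of 2.30 Å for O7-C6 is 0.27 Å longer than the calculated value. The path finishes for this bond with O7-C6 at 1.36 Å at the product end of the path.

How much charge passes between the two molecules on the way up? Here bond orders are Wiberg bond orders in the IAO basis and charges are IAO charges, at B3LYP-D3(BJ)/def2-SVP. Partner A has given up 0.06 e of charge at the transition state, and partner B has taken up 0.06 e of charge at the transition state. The oxygen atom of partner A shows a charge of -0.52 e on O7 at the reactant end of the path, beside a charge of -0.41 e on O7 at the transition state.

What has become of the bonds already present in the two molecules? At the saddle point the calculation has a bond order of 1.37 for C9-N1, a bond order of 1.22 for O7-N1 and a bond order of 2.48 for C8-C6.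

Do the two new bonds share the work? Along the path the bonds change in one stage, and along the path C9-C8 and O7-C6 change together. In the motion across the saddle point, the picture is one of shared stretching: of the stretching of the two forming bonds in the imaginary mode, C9-C8 makes up 56%, and of the stretching of the two forming bonds in the imaginary mode, O7-C6 makes up 44%. The optimised structure has a synchronicity of 0.99 at the transition state. At the transition state, C9-C8 and O7-C6 are about equally far along.

The last question is how far along the path the saddle point lies. The bond order of C9-C8 at the transition state, 0.32, and that of O7-C6, 0.35, are about the same. C9-C8 has covered 33% of the way to its product bond order at the transition state, and O7-C6 has covered 32% of the way to its product bond order. The two forming bonds have made 32% of their change in bond order on average. The blind forecast that the transition state would be early holds: the transition state is early.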